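`FC(F)(F)[C:4](=[CH2:8])/[C:6](C(F)(F)F)=[CH:3]\[CH3:5]`

The drawn reactant is a chain of five carbons. C5 is a methyl carbon on C3, and C3 carries one further hydrogen. C8 is the terminal methylene carbon on C4. C4 and C6, the two internal carbons between these ends, each bear a trifluoromethyl group, and C6 is joined to C3. Drawn with labels, the step is `FC(F)(F)[C:4](=[CH2:8])/[C:6](C(F)(F)F)=[CH:3]\[CH3:5]>>FC(F)(F)/[C:4]([CH3:8])=[C:6](\C(F)(F)F)[CH:3]=[CH2:5]`. The step drawn here, read from left to right, is a [1,5]-sigmatropic hydrogen shift. H5 is the atom that moves: the H5-C5 bond breaks and the H5-C8 bond forms. In the drawn product, C5-C3 and C6-C4 rise to double bonds, while C3-C6 and C4-C8 drop to single bonds.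

From the structures alone, the forecaster reasoned that a pericyclic transition state would be largely insensitive to the polarity of the trifluoromethyl groups. The forecaster expected a barrier close to that of an unsubstituted pentadiene. That barrier should be nudged up slightly because the reactant would prefer a twisted geometry that would have to planarize somewhat. For the energy of the step, the forecaster judged that the count of alkyl substituents stays unchanged, so the reaction should be nearly degenerate. The product was expected to lie slightly uphill because the two trifluoromethyl groups would be forced cis on the tetrasubstituted double bond and conjugation would suffer.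

For the numbers that follow, here the level is ωB97M-V/def2-TZVP//B3LYP-D3(BJ)/def2-SVP in the gas phase, energies are told in electronic energy and a barrier is measured from the reactant at its lowest located minimum, save where something else is named. The calculation finds a barrier that comes to 42.4 kcal/mol above the reactant at its lowest located minimum, in electronic energy at ωB97M-V/def2-TZVP//B3LYP-D3(BJ)/def2-SVP in the gas phase. The blind forecast of 36.0 kcal/mol for the barrier in electronic energy above the reactant at its lowest located minimum at ωB97M-V/def2-TZVP//B3LYP-D3(BJ)/def2-SVP in the gas phase was 6.4 kcal/mol too low. A second starting point yields a barrier that comes to 42.4 kcal/mol above the minimum at the reactant end of the path, in electronic energy at ωB97M-V/def2-TZVP//B3LYP-D3(BJ)/def2-SVP in the gas phase.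

The level of theory is the next thing to vary. Level after level on the same structures (the saddle point and the minima on both sides, from B3LYP-D3(BJ)/def2-SVP), the barrier in electronic energy above the reactant at its lowest located minimum in the gas phase reads 38.5 kcal/mol at B3LYP-D3(BJ)/def2-SVP, 39.8 kcal/mol at B3LYP/6-31G(d), 39.3 kcal/mol at B3LYP-D3(BJ)/6-31G(d), 42.0 kcal/mol at ωB97X-D/def2-TZVP and 42.4 kcal/mol at ωB97M-V/def2-TZVP. Three comparisons then set these values against the level of the geometries. With B3LYP-D3(BJ)/def2-SVP as the reference, B3LYP/6-31G(d)//B3LYP-D3(BJ)/def2-SVP gives a barrier, counted from the reactant at its lowest located minimum, that is 1.3 kcal/mol higher, in electronic energy in the gas phase. Next, with B3LYP-D3(BJ)/def2-SVP as the reference, B3LYP-D3(BJ)/6-31G(d)//B3LYP-D3(BJ)/def2-SVP moves the barrier, counted from the reactant at its lowest located minimum, by no more than 0.8 kcal/mol, in electronic energy in the gas phase: the two values count as about the same. Finally, with B3LYP-D3(BJ)/def2-SVP as the reference, ωB97X-D/def2-TZVP//B3LYP-D3(BJ)/def2-SVP gives a barrier, counted from the reactant at its lowest located minimum, that is 3.5 kcal/mol higher, in electronic energy in the gas phase.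

Four further comparisons close the survey of the barrier. With the first, going from the gas phase to a conductor-like polarizable continuum model of acetonitrile at B3LYP-D3(BJ)/def2-SVP, in electronic energy, moves the barrier, counted from the reactant at its lowest located minimum, by 0.9 kcal/mol: the two values count as about the same. With the second, going from the gas phase to the SMD (solvation model based on density) continuum model of acetonitrile at B3LYP-D3(BJ)/def2-SVP, in electronic energy, lowers the barrier, counted from the reactant at its lowest located minimum, by 1.5 kcal/mol. With the third, going from the gas phase to a conductor-like polarizable continuum model of toluene at B3LYP-D3(BJ)/def2-SVP, in electronic energy, moves the barrier, counted from the reactant at its lowest located minimum, by 0.5 kcal/mol: the two values count as about the same. With the fourth, going from the gas phase to the SMD (solvation model based on density) continuum model of toluene at B3LYP-D3(BJ)/def2-SVP, in electronic energy, moves the barrier, counted from the reactant at its lowest located minimum, by 0.9 kcal/mol: the two values count as about the same.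

The step leads to the product with its vinyl end at C3 and C5 and its new methyl carbon C8. The step has an 8.9 kcal/mol reaction energy between the reactant and the product, each at its lowest located minimum, in electronic energy at ωB97M-V/def2-TZVP//B3LYP-D3(BJ)/def2-SVP in the gas phase. The blind forecast of 2.0 kcal/mol for the reaction energy in electronic energy between the reactant and the product, each at its lowest located minimum at ωB97M-V/def2-TZVP//B3LYP-D3(BJ)/def2-SVP in the gas phase was 6.9 kcal/mol too low. The path has an 8.1 kcal/mol reaction energy between the minima at the two ends of the path, in electronic energy at ωB97M-V/def2-TZVP//B3LYP-D3(BJ)/def2-SVP in the gas phase. It also has an 8.3 kcal/mol reaction energy between the minima at the two ends of the path, in electronic energy at B3LYP-D3(BJ)/def2-SVP in the gas phase.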